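Let us start at the board with the drawn reaction: `COC[C:8]#[N+:3][CH2-:5].CC[C:6](C(F)(F)F)=[O:7]>>CC[C@@:6]1(C(F)(F)F)[C:8](COC)=[N:3][CH2:5][O:7]1`. Partner A is `[CH2-:5][N+:3]#[C:8]COC`, which bears N3, C5 and C8, and partner B is `CC[C:6](=[O:7])C(F)(F)F`, which bears C6 and O7. On partner A, C8 carries a methoxymethyl group and is joined to N3 by a triple bond; N3 bears the formal positive charge, and C5, the methylene end on its other side, bears the formal negative charge. On partner B, C6 carries a trifluoromethyl group and an ethyl group, and O7 is the carbonyl oxygen on it.

Comparing the two sides of the drawing, C8-C6 forms, C5-O7 forms, N3-C8 drops from a triple to a double bond, and C6-O7 drops to a single bond. The product holds a five-membered ring with one oxygen and one nitrogen in it. The step drawn here, read from left to right, is a 1,3-dipolar cycloaddition of a nitrile ylide to a carbonyl group.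

That leaves several open questions on the board. Which partner hands electrons to which? Do the two new bonds come on equally, or does one of them run on ahead of the other? Where between the two ends does the transition state lie? And how high is it?

We take the electrons to begin with. Each partner has a filled frontier orbital and an empty one, and we can pair them in two ways. Here the gap from the HOMO of partner A to the LUMO of partner B at B3LYP-D3(BJ)/def2-SVP, 3.9 eV, is smaller than the gap from the HOMO of partner B to the LUMO of partner A at B3LYP-D3(BJ)/def2-SVP, 7.6 eV. Next we follow the charge itself. Bond orders are Wiberg bond orders in the IAO basis and charges are IAO charges, at B3LYP-D3(BJ)/def2-SVP. Partner A has given up 0.32 e of charge at the transition state, and partner B has taken up 0.32 e of charge at the transition state.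

Now we turn to the geometry of the transition state. The optimised structure has 2.13 Å for C8-C6 and 2.47 Å for C5-O7 at the transition state. For comparison, the ring of the product has C8-C6 at 1.54 Å at the product end of the path and C5-O7 at 1.43 Å. Back at the transition state, the calculation finds C8-C6 with a bond order of 0.35 at the transition state and C5-O7 with a bond order of 0.15. Among the existing bonds at that point stand C6-O7 with a bond order of 1.59 and C5-N3 with a bond order of 1.61.

Which of the two new bonds has come further? C8-C6 is further along than C5-O7 at the transition state. In numbers, C8-C6 stands at 33% of its change in bond order at the transition state, and C5-O7 stands at 14% of its change in bond order. For the pair of new bonds, the calculation has a synchronicity of 0.60 at the transition state. Where on the path does this place us? On average the two forming bonds stand at 24% of their change in bond order at the transition state, and the transition state is early.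

That brings us to the energies. The setting, unless another is named: electronic energy, M06-2X/def2-TZVP//B3LYP-D3(BJ)/def2-SVP, the gas phase, with a barrier measured from the complex of the two partners. How high is the climb to this structure? The computed profile has a barrier that comes to 2.5 kcal/mol above the complex of the two partners, in electronic energy at M06-2X/def2-TZVP//B3LYP-D3(BJ)/def2-SVP in the gas phase. And where does the step end? Closing the ring comes with a reaction energy that comes to -54.5 kcal/mol between the minima at the two ends of the path, in electronic energy at M06-2X/def2-TZVP//B3LYP-D3(BJ)/def2-SVP in the gas phase.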